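`C[C:2](C)=[N+:1]=[N-:3].C[C:8](C)=[CH2:7]>>C[C:2]1(C)[N:1]=[N:3][C:8](C)(C)[CH2:7]1`

`C[C:2](C)=[N+:1]=[N-:3].CO[C:8](C)=[CH2:7]>>CO[C@:8]1(C)[N:3]=[N:1][C:2](C)(C)[CH2:7]1`

The two reactions drawn here belong to one class: read from left to right, each is a 1,3-dipolar cycloaddition of a diazo compound to an alkene.

One group separates the two drawings. In the methyl member, the alkene carbon C8 bears two methyl groups; in the methoxy member, one of those methyl groups is swapped for a methoxy group, bound to C8 through its oxygen. Everything else on the starting side is the same. The diazo compound is a three-atom chain, C2, N1 and N3, with two methyl groups on C2, a positive formal charge on N1 and a negative formal charge on N3. The alkene ends in a plain methylene carbon, C7, double-bonded to C8.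

Reading across either arrow, two bonds form: C2-C7 and N3-C8. C2-N1 drops to a single bond, and so does C7-C8, and no bond is drawn as breaking. The swapped group sits directly on C8, an atom of the new N3-C8 bond, with its oxygen attached to that reacting carbon.

Each product is a five-membered ring with two neighbouring nitrogens joined by a double bond. C7 is now the ring methylene between C2 and C8. In the methoxy member's product, C8 is a stereocentre, drawn as one mirror form.

Both media use one set of geometries, optimised in the gas phase; for either member a barrier is the height above the separated molecules; the kind of energy and the level stay the same throughout: electronic energy, at B3LYP-D3(BJ)/def2-SVP; which barrier is the lower is said only for gaps over 1.0 kcal/mol. For the methyl member the barrier in the gas phase is 10.5 kcal/mol, for the methoxy member it is 14.8 kcal/mol; the methyl member's is the lower by 4.3 kcal/mol. The methyl member comes to a barrier of 11.1 kcal/mol in a conductor-like polarizable continuum model of toluene, the methoxy member to one of 15.3 kcal/mol: the two lie 4.2 kcal/mol apart, and the methyl member has the lower barrier. Between the gas phase and the conductor-like model of toluene the two barriers move by +0.6 kcal/mol (the methyl member) and +0.5 kcal/mol (the methoxy member); taken as the methoxy member's barrier less the methyl member's, the gap is +4.3 kcal/mol in the gas phase and +4.2 kcal/mol in the conductor-like model of toluene, a move of 0.1 kcal/mol. With 121 pairs of 138 reactions of this class counted, the sizes of the moves have these medians: 0.5 kcal/mol for a barrier, 0.3 kcal/mol for a gap; for eight of ten gaps the move is 0.6 kcal/mol or less; where the gap is called in the gas phase, in 101 pairs, the order holds in the conductor-like model of toluene in 100, turns in none and is too close to call in 1; the count takes in this pair too. For a further pair of this class, take the gap in the gas phase as the estimate of the gap in the conductor-like model of toluene, usually to within 0.6 kcal/mol; the barriers themselves move somewhat further: 0.5 kcal/mol in the median against 0.3 kcal/mol, less than twice as far; what is counted is what the change of medium does to a pair's gap, not the error of the continuum model. Worked on this pair: a move of 0.1 kcal/mol, within the allowance of 0.6 kcal/mol; the methyl member has the lower barrier in the gas phase and in the conductor-like model of toluene alike: the order holds.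

How often such an estimate holds was counted on some computed cases of the class; for further cases it may hold less often.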